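The forecaster thought at once of the adjacent pair of carbonyl groups in the five-membered ring. The step on the page is this one: `FC(F)(F)O[C:10]1=[CH:6][C:2](=[O:7])[C:3](=[O:4])[O:9]1>>FC(F)(F)O[C:10]([CH:6]=[C:2]=[O:7])=[O:9].[C-:3]#[O+:4]`.

The step drawn here, read from left to right, is a loss of carbon monoxide from a furan-2,3-dione to an alpha-oxoketene.

What can be read from the drawing? C3 sits in the ring between O9 and C2 and carries O4 as its carbonyl oxygen. The bonds O9-C3 and C3-C2 break, and C3 leaves with O4 as carbon monoxide. O9-C10 rises to a double bond, C6-C10 drops to a single bond, C2-C6 rises to a double bond, and C3-O4 rises to a triple bond. C2 ends as the middle carbon of a ketene, bonded to O7, and C10 keeps its trifluoromethoxy group.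

What would carry the step over its barrier? The forecaster reasoned that relief from the adjacent carbonyl pair and the formation of a very stable diatomic would drive it. The forecaster pictured a thermal step with a barrier within reach of heating.

How would the two breaking bonds differ? The forecaster argued that O9-C3 would be the weaker and more polar bond. It reasoned that this bond should be the more stretched at the transition state. The forecaster expected C3-C2 to stretch less, since the departing fragment should still lean on C2 as the ketene forms.

And the transition state as a whole? The forecaster concluded that the geometry would lie between the ring and the separated products, and that the transition state would be central.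

Now the calculation, and the shape of the path. The path has a single stage. Its saddle point carries a single imaginary frequency of 266i cm-1.

The ring oxygen comes next. The optimised structure starts from an O9-C3 distance of 1.42 Å at the reactant end of the path, and the saddle point has an O9-C3 distance of 2.13 Å at the transition state. The forecast of 2.00 Å for O9-C3 is 0.13 Å shorter than the calculated value and counts as a hit.

The bond between the two carbonyl carbons is the second length to settle. This one starts from a C3-C2 distance of 1.56 Å at the reactant end of the path, and the saddle point has a C3-C2 distance of 1.90 Å at the transition state. The forecast of 1.70 Å for C3-C2 is 0.20 Å shorter than the calculated value.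

How do the two bonds share the motion across the saddle point? O9-C3 makes up 23% of the stretching of the two breaking bonds in the imaginary mode, and C3-C2 makes up 77% of the stretching of the two breaking bonds in the imaginary mode.

What do the electrons do meanwhile? Here by bond order is meant the Wiberg bond order in the IAO basis, by charge the IAO charge, at B3LYP-D3(BJ)/def2-SVP. The bond order of C3-C2 at the transition state, 0.49, is larger than that of O9-C3, 0.20. The departing carbon monoxide unit shows a bond order of 2.42 for C3-O4 at the transition state. On the ketene side there stand a bond order of 1.88 for O7-C2 and a bond order of 1.41 for C2-C6. On the ester side there stand a bond order of 1.59 for O9-C10 and a bond order of 1.20 for C6-C10.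

How far has each breaking bond come? O9-C3 has made 79% of its change in bond order, and C3-C2 has made 44% of its change in bond order. On average the two breaking bonds stand at 61% of their change in bond order, with a synchronicity of 0.71 at the transition state.

Now the look of the saddle point as a whole. The blind forecast that the transition state would be central does not hold: the saddle point is late.

That leaves the energies, and energies are given in enthalpy at M06-2X/def2-TZVP//B3LYP-D3(BJ)/def2-SVP in the gas phase, unless something else is named, and a barrier is counted from the minimum at the reactant end of the path. For the step as a whole, the calculation arrives at a reaction energy of -4.0 kcal/mol in enthalpy between the minima at the two ends of the path at M06-2X/def2-TZVP//B3LYP-D3(BJ)/def2-SVP in the gas phase.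

How high is the climb?

The barrier in enthalpy above the minimum at the reactant end of the path in the gas phase, always with the saddle point and the minima on both sides as optimised at B3LYP-D3(BJ)/def2-SVP, comes to 13.1 kcal/mol at B3LYP-D3(BJ)/def2-SVP, 12.0 kcal/mol at B3LYP-D3(BJ)/6-31G(d), 15.2 kcal/mol at M06-2X/6-31G(d), 17.2 kcal/mol at ωB97X-D/def2-SVP and 13.4 kcal/mol at M06-2X/def2-TZVP. The blind forecast of 31.0 kcal/mol for the barrier in enthalpy above the minimum at the reactant end of the path at M06-2X/def2-TZVP//B3LYP-D3(BJ)/def2-SVP in the gas phase lies 17.6 kcal/mol over the calculated value.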